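`FC(F)(F)c1ccc([C:2]#[CH:9])cc1.Cl[B:7](Cl)[Cl:4]>>FC(F)(F)c1ccc(/[C:2](=[CH:9]/[B:7](Cl)Cl)[Cl:4])cc1`

`FC(F)(F)[C:2]#[CH:9].Cl[B:7](Cl)[Cl:4]>>FC(F)(F)/[C:2](=[CH:9]/[B:7](Cl)Cl)[Cl:4]`

One class holds both reactions shown: taken from left to right as drawn, either one is a haloboration of an alkyne, boron and the halogen adding to one side over four centres.

The single change between the two structures is the group on C2: a 4-(trifluoromethyl)phenyl group in the 4-(trifluoromethyl)phenyl member, a trifluoromethyl group in the trifluoromethyl member. On the left-hand side of each reaction stand two molecules. One is a terminal alkyne, with C2 and C9 joined by a triple bond and a hydrogen on C9. The other is boron trichloride, with B7 carrying three chlorines, Cl4 among them. On the right-hand side stands one molecule, an alkene with a dichloroboryl group on C9 and a chlorine on C2. The right-hand side has two bonds that the left-hand side lacks: C9-B7 and C2-Cl4. One bond is gone: B7-Cl4. C9-C2 is a triple bond on the left and a double bond on the right. As drawn, B7 and Cl4 stand on the same side of that double bond. The changed group sits on one of the atoms whose bonds change: it is bonded directly to C2 on both sides of each reaction. In the trifluoromethyl member, the carbon bearing the three fluorines is itself the neighbour of C2. In the 4-(trifluoromethyl)phenyl member, a ring carbon is the neighbour of C2, and the carbon bearing the three fluorines stands on the opposite ring position, with the six-membered ring between it and C2.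

Neither the kind of energy nor the medium changes: each number is an electronic reaction energy in the gas phase; both reaction energies are defined alike: the difference between the separate, relaxed molecules of the two sides, with the left-hand side subtracted; reactants and products keep the structures optimised at B3LYP-D3(BJ)/def2-SVP, at whichever level their energy is computed; two reaction energies within 1.0 kcal/mol of each other are too close to call; otherwise the more negative one is named as the lower.

At B3LYP/def2-SVP, -14.8 kcal/mol is computed as the reaction energy of the 4-(trifluoromethyl)phenyl member, -19.6 kcal/mol as that of the trifluoromethyl member; the two differ by 4.8 kcal/mol, with the trifluoromethyl member the lower.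

The 4-(trifluoromethyl)phenyl member has a reaction energy of -21.4 kcal/mol at B3LYP-D3(BJ)/def2-SVP, the trifluoromethyl member one of -25.0 kcal/mol, so that the trifluoromethyl member lies 3.6 kcal/mol lower.

The trifluoromethyl member's reaction energy less the 4-(trifluoromethyl)phenyl member's equals the energy of an exchange on paper, in which the trifluoromethyl member's reaction runs forwards and the 4-(trifluoromethyl)phenyl member's backwards.

As the level changes, the 4-(trifluoromethyl)phenyl member's reaction energy shifts by -6.6 kcal/mol, the trifluoromethyl member's by -5.4 kcal/mol: the difference goes from -4.8 kcal/mol to -3.6 kcal/mol, a change of 1.2 kcal/mol.

The count for this class covers 33 pairs built from 38 reactions: this change of level shifts a reaction energy by 6.6 kcal/mol and the difference within a pair by 1.2 kcal/mol, median sizes; in eight pairs out of ten the difference changes by at most 1.8 kcal/mol; of 25 pairs with a lower member at B3LYP/def2-SVP, that member is still the lower at B3LYP-D3(BJ)/def2-SVP in 21, the other one in none, and the call is too close in 4; that count includes this pair.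

If a further pair from the class is to be judged, take the difference at B3LYP-D3(BJ)/def2-SVP to be its value at B3LYP/def2-SVP: within 1.8 kcal/mol of that value eight times out of ten; the lower member stays the lower in 21 of 25 pairs that can be ranked; single reaction energies are shifted at least twice as much, 6.6 kcal/mol against 1.2 kcal/mol in the median; the accuracy of either level is not what these counts test.

The rule, applied to this pair, misses by 1.2 kcal/mol, within the 1.8 kcal/mol allowed; the ranking is the same both times: the trifluoromethyl member lies lower at B3LYP/def2-SVP and at B3LYP-D3(BJ)/def2-SVP.

How often such an estimate holds was counted on some computed cases of the class; for further cases it may hold less often.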